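How high is the barrier when this amide turns about its central bond? Here is the molecule: `COc1cc([CH2:1][N:6]([c:5]2c(ccn[cH:2]2)Oc2ccccc2)[C:7]([CH3:4])=[O:3])ccc1`. The moving part is C7-N6, which joins the acetyl carbon C7, carrying O3 and methyl C4, to N6. The nitrogen also holds the benzylic C1, which leads to a methoxy-bearing benzene ring, and C5 of a pyridine ring, whose neighbouring ring carbon bears a phenoxy group. The step is a turn around the bond from carbon to nitrogen in an N-aryl amide. Both C1 and C5 travel around the axis with N6 as C7 keeps O3 and C4. Behind coordinates and energies stands a neural network potential, OrbMol v2.

The forecaster worked blind, with the kind of step, the drawing and a short note on the start, and no number. The forecaster took C7-N6 as a partial double bond whose turning broke the overlap of the nitrogen lone pair with the carbonyl, and judged the barrier substantial, though smaller than in a simple dialkyl amide, since the electron-poor pyridine ring competed weakly for that lone pair. Crowding from the benzyl and ortho phenoxy groups strained the planar minima and eased at the saddle, the forecaster reasoned, and with nothing around the molecule to stabilise the polar planar amide, the barrier seemed to come down further. The start, with C1 beside O3, looked like the preferred form for this kind of anilide, its pyridine ring roughly perpendicular to the amide plane and stacked face-on to methyl C4. The end form seemed worse, with the twisted ring beside O3, electrostatic trouble with the phenoxy oxygen, and the benzyl group pressed against C4. The electron-poor ring and a weak contact between the hydrogen at C2 and O3 seemed likely to soften this, leaving the end only somewhat higher. At the saddle, the forecaster pictured the axis stretched by the lost resonance and the nitrogen pyramidalised.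

Counting starts at the starting form, in gas-phase electronic energy, save where noted. The computation yields a climb of 18.8 kcal/mol in electronic energy to the saddle point. The path was traced from one initial conformer. For the barrier in electronic energy the forecast was 15.5 kcal/mol, 3.3 kcal/mol too low. The free-energy treatment gives a barrier of 19.3 kcal/mol in free energy (298 K, one atmosphere, low modes treated after Grimme). The profile also holds a return barrier of 16.0 kcal/mol in electronic energy. Counted from the start, the final form is 2.8 kcal/mol higher in electronic energy. For end minus start in electronic energy the guess stood at 2.0 kcal/mol, 0.8 kcal/mol too low. In free energy at 298 K, the end minus the start is 3.7 kcal/mol.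

C1 and C5 trade places: C1 is on the side of O3 in the form it leaves, C5 in the form it reaches. At the transition state both groups on N6 lean toward O3, one on each face of the carbonyl plane. The torsion angle O3-C7-N6-C1 reads 71° in the transition structure, against about 0° in the form it leaves and about 180° in the form it reaches. The torsion O3-C7-N6-C5 moves from about -175° through -67° at the saddle point to about 5°. C7-N6 goes from 1.37 Å in the form it leaves to 1.45 Å in the transition structure and to 1.38 Å in the form it reaches. The guess for the axis at the transition state, 1.44 Å, came out 0.01 Å too short. The sum of the three bond angles at N6 is 360° in the form it leaves, about 345° in the transition state and 360° in the form it reaches. Only one of the two paths over the top was followed. C7-O3 runs from 1.22 Å in the form it leaves to 1.20 Å in the transition state and to 1.22 Å in the form it reaches. At the transition state C7-C4 reads 1.50 Å; it is 1.51 Å in the form it leaves and 1.51 Å in the form it reaches. In the form it leaves the twist about N6-C5 (zero when flat) is about 85°, at the saddle point about 70°, in the form it reaches about 75°. OrbMol v2 was fitted to ωB97M-V/def2-TZVPD.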